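What can be read off the drawings alone? The hydrogen member is `C[C:8](C)=[C:9](N)[C:1]([NH2:7])=[O:4]` and the hydroxy member is `C[C:8](C)=[C:9](N)[C:1](=[O:4])[NH:7]O`. In both, C8 carries two methyl groups and is doubly bonded to C9, which bears an amino group and is joined to the carbonyl carbon C1. N7 sits on C1. The whole step, drawn for the hydrogen member, is `C[C:8](C)=[C:9](N)[C:1](=[O:4])[NH2:7]>>C[C:8](C)([C:9](N)=[C:1]=[O:4])[NH2:7]`. The bond C8-N7 forms, the bond C1-N7 breaks, and the reacting atoms close a ring of four at the transition state. The one change is the group on N7, a hydrogen or a hydroxy group. It stands directly on the atom that exchanges one bond for another.

What would one guess before any number? The forecaster reasoned that the oxygen on N7 would draw electron density from that nitrogen. It reasoned that the lone pair would then be shared with the carbonyl to a lesser degree, so that the bond from N7 to C1 should be weaker and the reactant should be stabilized less. The forecaster thought that this nitrogen would also attack C8 less willingly, but it judged that bond breaking would be the costly part. The hydroxy member was expected to have the lower barrier, by a moderate margin.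

How are the energies counted? Throughout, barriers are counted from the minimum at the reactant end of the path; unless something else is named they are given in electronic energy, in the gas phase, at ωB97M-V/def2-TZVP//B3LYP-D3(BJ)/def2-SVP. On the direction, the blind forecast that the hydroxy member would have the lower barrier holds: the barrier in electronic energy above the minimum at the reactant end of the path at ωB97M-V/def2-TZVP//B3LYP-D3(BJ)/def2-SVP in the gas phase for the hydrogen member, 61.6 kcal/mol, is higher than that for the hydroxy member, 51.0 kcal/mol. The calculation gives the size of the effect: the barrier in electronic energy above the minimum at the reactant end of the path at ωB97M-V/def2-TZVP//B3LYP-D3(BJ)/def2-SVP in the gas phase of the hydroxy member lies 10.6 kcal/mol below that of the hydrogen member. On the margin, the blind forecast of 3.0 kcal/mol for the gap by which the hydroxy member would lie below the other, both barriers taken in electronic energy above the minimum at the reactant end of the path at ωB97M-V/def2-TZVP//B3LYP-D3(BJ)/def2-SVP in the gas phase, came out 7.6 kcal/mol too small.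

What does the bond from N7 to C1 look like at each saddle point? For this, the bond orders are of Wiberg's kind, in the IAO basis, at B3LYP-D3(BJ)/def2-SVP. The calculation finds that the share of its change in bond order that C1-N7 has made at the transition state of the hydrogen member, 33%, and the share of its change in bond order that N7-C1 has made at the transition state of the hydroxy member, 30%, are about the same. And the new bond to C8? Here the share of its change in bond order that C8-N7 has made at the transition state of the hydrogen member, 51%, and the share of its change in bond order that N7-C8 has made at the transition state of the hydroxy member, 52%, are about the same. In length, C8-N7 at the transition state of the hydrogen member, 1.94 Å, and N7-C8 at the transition state of the hydroxy member, 1.91 Å, are about the same. Within the hydroxy member, N7-C8 at the transition state of the hydroxy member, 1.91 Å, is longer than N7-C1, 1.51 Å, and at the transition state of the hydroxy member, N7-C8 is further along than N7-C1. Within the hydrogen member, C8-N7 at the transition state of the hydrogen member, 1.94 Å, is longer than C1-N7, 1.54 Å. Where on the path do the saddle points lie? By the calculation, the transition state is central in both members. Where does each step end? The calculation finds that the reaction energy in electronic energy between the minima at the two ends of the path at ωB97M-V/def2-TZVP//B3LYP-D3(BJ)/def2-SVP in the gas phase for the hydrogen member, 29.3 kcal/mol, is higher than that for the hydroxy member, 25.0 kcal/mol.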